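Let me read the structure before anything else. The reactant is `CC1(C=O)CC1`, with labels `C[C:6]1([CH:5]=[O:8])C[CH2:1]1`. C6 is a carbon of a three-membered ring. It carries a methyl group and the aldehyde carbon C5. C5 bears H5 and the carbonyl oxygen O8. Next to C6 in the ring sits C1, and C1 bears H1. The third ring carbon is an unlabelled methylene and takes no part.

Now the products. I see three fragments: `[C-:5]#[O+:8]`, `C[C:6]1=[CH:1]C1` and `[H][H]`. I commit to the bookkeeping. C6-C5 breaks. C5-H5 breaks. C1-H1 breaks. H1-H5 forms. C6-C1 rises to a double bond inside the small ring, and C5-O8 rises to a triple bond. The atoms H1, C1, C6, C5 and H5 close a ring of five at the transition state, and O8 stands outside it.

What would one expect from the drawing alone? The forecaster reasoned that several strong bonds have to give way within a single elementary step. It reasoned that the methyl group on C6 could do little for the developing double bond. It thought that the double bond in the three-membered ring should make the products costly. A very high barrier was expected for that reason. The forecaster argued that a path running so steeply up should have a transition state close to the fragments, that is, a late one. On the hydrogens, it reasoned that H5 would still be tied to a carbon that must loosen its link to C6. C1-H1 was therefore expected to stretch before H1-H5 closes. The forecaster pictured a path in two stages through one transition state, with the skeleton expected to rearrange first and the hydrogens expected to pair second.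

Now I walk the path. I need conventions before I look at anything. For the energies, energies are given in electronic energy at B3LYP-D3(BJ)/def2-SVP in the gas phase, unless something else is named, and a barrier is counted from the minimum at the reactant end of the path. For the bonds, bond orders are Wiberg bond orders in the IAO basis.

I start near the reactant end and look at the two hydrogens and at the link from the ring to the aldehyde carbon. The calculation finds that 6% into the stretch of the path in which the bonds change, the electronic energy at B3LYP-D3(BJ)/def2-SVP in the gas phase stands at 29.9 kcal/mol above the minimum at the reactant end of the path; H1-H5 is 1.80 Å long (bond order 0.01), C5-H5 is 1.13 Å long (0.88), C1-H1 is 1.10 Å long (0.93), C6-C5 is 1.84 Å long (0.82).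

Next I go to the top of the path. There I want the same four bonds again, with the distance between the two hydrogens as the thing to watch. In the computed path, 55% into that stretch the energy stands at 92.5 kcal/mol; H1-H5 is 0.87 Å long (bond order 0.67), C5-H5 is 1.82 Å long (0.19), C1-H1 is 1.64 Å long (0.26), C6-C5 is 2.09 Å long (0.36). This is the saddle point itself: the transition state comes at 55% of the stretch of the path in which the bonds change.

How does the new bond between the hydrogens compare there with the bond to the leaving carbonyl carbon? By the bond orders, at the transition state, H1-H5 and C6-C5 are about equally far along.

How high is the climb? The path's own level gives a barrier of 92.5 kcal/mol in electronic energy above the minimum at the reactant end of the path at B3LYP-D3(BJ)/def2-SVP in the gas phase. A single-point energy on the same geometry yields a barrier of 95.3 kcal/mol in electronic energy above the minimum at the reactant end of the path at ωB97M-V/def2-TZVP//B3LYP-D3(BJ)/def2-SVP in the gas phase. On the height, then: the blind forecast of 88.0 kcal/mol for the barrier in electronic energy above the minimum at the reactant end of the path at B3LYP-D3(BJ)/def2-SVP in the gas phase came out 4.5 kcal/mol too low.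

Where does the top lie among the bond changes? The blind forecast that the transition state would be late holds: judged by how far the bond changes have come, the transition state is late.

Now the sequence of the two changes at the ring hydrogen. I check the midpoints: C1-H1 reaches half of its change at 43% of the stretch of the path in which the bonds change, and H1-H5 reaches half of its change at 46% of that stretch. As for which moves when, the blind forecast that C1-H1 would change before H1-H5 along the path stays open: the calculation does not settle it.

That leaves the overall form of the path. The forecast that the path would run in two stages does not hold: the path runs in one stage.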